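`C/[N:5]=[N+:1](\C)[N-:4]C(=O)C(F)(F)F.C/[CH:6]=[CH:3]/OC(F)(F)F`

Two bonds have to be made on this board, N5-C3 and N4-C6, and the reaction reads `C/[N:5]=[N+:1](\C)[N-:4]C(=O)C(F)(F)F.C/[CH:6]=[CH:3]/OC(F)(F)F>>C[N:5]1[N:1](C)[N:4](C(=O)C(F)(F)F)[C@@H:6](C)[C@@H:3]1OC(F)(F)F`. Nothing in the drawing is cut outright. N5-N1 drops to a single bond, and C3-C6 drops to a single bond. The step drawn here, read from left to right, is a 1,3-dipolar cycloaddition of an azimine to an alkene.

Let us walk around the two partners. The azimine is `C/[N:5]=[N+:1](\C)[N-:4]C(=O)C(F)(F)F`, a chain of three nitrogens: N5, N1 and N4. N5 carries a methyl group and is double-bonded to N1. N1 carries another methyl group and the formal positive charge. N4 carries the formal negative charge and the trifluoroacetyl group. The alkene is `C/[CH:6]=[CH:3]/OC(F)(F)F`. C6 carries a methyl group, and C3 carries the trifluoromethoxy group through its oxygen.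

The product is `C[C@H:6]1[C@H:3](OC(F)(F)F)[N:5](C)[N:1](C)[N:4]1C(=O)C(F)(F)F`. It holds a five-membered ring of three nitrogens and two carbons. In this ring, N5 is joined to C3 and N4 is joined to C6. The transition state we follow has the exo shape. Endo and exo go by the alkene's methyl group here, and not by its ether group.

We need two conventions on the board. Barriers are counted from the complex of the two partners; unless something else is named they are given in electronic energy, in the gas phase, at B3LYP-D3(BJ)/def2-SVP. The bond orders are of Wiberg's kind, in the IAO basis and the charges are IAO charges.

We keep our eyes on the pairs N5 and C3, and N4 and C6. On the computed path, 23% into the stretch of the path in which the bonds change, the electronic energy at B3LYP-D3(BJ)/def2-SVP in the gas phase stands at 10.6 kcal/mol above the complex of the two partners; N5-C3 is 2.38 Å long (bond order 0.14), N4-C6 is 2.38 Å long (0.12).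

For the pair N5-C3 and N4-C6, where does the transition state lie on the path? The transition state lies at 52% of the stretch of the path in which the bonds change. What kind of transition state is this for N5-C3 and N4-C6? Judged by how far the bond changes have come, the transition state is early. How high is the barrier to forming N5-C3 and N4-C6? The calculation gives a barrier of 16.3 kcal/mol in electronic energy above the complex of the two partners at B3LYP-D3(BJ)/def2-SVP in the gas phase. Beside it stands a barrier of 21.4 kcal/mol in electronic energy above the complex of the two partners at ωB97M-V/def2-TZVP//B3LYP-D3(BJ)/def2-SVP in the gas phase. The path has a single stage.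

On the computed path we return to N5-C3 and N4-C6: 76% into the stretch of the path in which the bonds change, the electronic energy at B3LYP-D3(BJ)/def2-SVP in the gas phase stands at 3.9 kcal/mol above the complex of the two partners; N5-C3 is 1.67 Å long (bond order 0.84), N4-C6 is 1.90 Å long (0.67). At 76% of that stretch the path is not yet at its end: the energy there lies 36.0 kcal/mol above the minimum at the product end of the path. The whole step comes with a -32.1 kcal/mol reaction energy in electronic energy between the minima at the two ends of the path at B3LYP-D3(BJ)/def2-SVP in the gas phase.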